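What has to be known before a barrier for this step means anything? Start with what the drawing commits to: `O=[C:6]=[CH:5]c1cccs1.COC(=O)OC[CH:9]=[O:1]>>COC(=O)OC[C@@H:9]1[C@H:5](c2cccs2)[C:6](=O)[O:1]1`. On the left, C5 carries a hydrogen and a thiophene ring and is doubly bonded to C6, which is doubly bonded to its own oxygen as well. In the other molecule, C9 carries a hydrogen and a methylene group, and that methylene group is joined through oxygen to a methyl carbonate; O1 is the doubly bonded oxygen on C9. On the right, O1, C6, C5 and C9 stand in a four-membered ring, with the thiophene ring on C5 and the carbonate-bearing methylene group on the neighbouring C9. Two bonds form, C5-C9 and C6-O1. C5-C6 drops to a single bond, and C9-O1 drops to a single bond. The step drawn here, read from left to right, is a [2+2] cycloaddition of a ketene with a carbonyl compound to a beta-lactone.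

Where does any energy for this step come from? The saddle point and the minima on both sides were optimised at B3LYP-D3(BJ)/def2-SVP, and every other level named here is a single point on those geometries. Two questions are open. How high is the barrier at each level, and how far does each level stand from the geometry's own? Energies are given in electronic energy at B3LYP-D3(BJ)/def2-SVP in the gas phase, unless something else is named, and a barrier is counted from the separated molecules. The starting figure is a barrier of 13.6 kcal/mol in electronic energy above the separated molecules at B3LYP-D3(BJ)/def2-SVP in the gas phase. Beside it stands a reaction energy in electronic energy between the separate, relaxed molecules of the two sides at B3LYP-D3(BJ)/def2-SVP in the gas phase that comes to -33.8 kcal/mol.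

Does that figure survive a change of basis set? The step now shows a barrier of 12.3 kcal/mol in electronic energy above the separated molecules at B3LYP-D3(BJ)/6-31G(d)//B3LYP-D3(BJ)/def2-SVP in the gas phase. Its companion is a reaction energy in electronic energy between the separate, relaxed molecules of the two sides at B3LYP-D3(BJ)/6-31G(d)//B3LYP-D3(BJ)/def2-SVP in the gas phase that comes to -34.7 kcal/mol. In electronic energy in the gas phase, the change from B3LYP-D3(BJ)/def2-SVP to B3LYP-D3(BJ)/6-31G(d)//B3LYP-D3(BJ)/def2-SVP lowers the barrier, counted from the separated molecules, by 1.3 kcal/mol.

What remains to be asked of B3LYP/6-31G(d)? Here the calculation arrives at a barrier of 22.3 kcal/mol in electronic energy above the separated molecules at B3LYP/6-31G(d)//B3LYP-D3(BJ)/def2-SVP in the gas phase. The two sides are then set apart by a reaction energy in electronic energy between the separate, relaxed molecules of the two sides at B3LYP/6-31G(d)//B3LYP-D3(BJ)/def2-SVP in the gas phase that comes to -25.0 kcal/mol. In electronic energy in the gas phase, the change from B3LYP-D3(BJ)/def2-SVP to B3LYP/6-31G(d)//B3LYP-D3(BJ)/def2-SVP raises the barrier, counted from the separated molecules, by 8.7 kcal/mol.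

A sceptic keeps going through the names. What does PBE0-D3(BJ)/def2-SVP say? It brings a barrier of 12.5 kcal/mol in electronic energy above the separated molecules at PBE0-D3(BJ)/def2-SVP//B3LYP-D3(BJ)/def2-SVP in the gas phase. With it comes a reaction energy in electronic energy between the separate, relaxed molecules of the two sides at PBE0-D3(BJ)/def2-SVP//B3LYP-D3(BJ)/def2-SVP in the gas phase that comes to -41.4 kcal/mol.

And M06-2X/6-311+G(d,p)? The step has a barrier of 20.1 kcal/mol in electronic energy above the separated molecules at M06-2X/6-311+G(d,p)//B3LYP-D3(BJ)/def2-SVP in the gas phase. The two sides show a reaction energy in electronic energy between the separate, relaxed molecules of the two sides at M06-2X/6-311+G(d,p)//B3LYP-D3(BJ)/def2-SVP in the gas phase that comes to -33.5 kcal/mol. In electronic energy in the gas phase, the change from B3LYP-D3(BJ)/def2-SVP to M06-2X/6-311+G(d,p)//B3LYP-D3(BJ)/def2-SVP raises the barrier, counted from the separated molecules, by 6.5 kcal/mol.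

One name is left, ωB97X-D/def2-TZVP. What does it give? The reaction energy is a reaction energy in electronic energy between the separate, relaxed molecules of the two sides at ωB97X-D/def2-TZVP//B3LYP-D3(BJ)/def2-SVP in the gas phase that comes to -32.9 kcal/mol. For the saddle point there is a barrier of 22.2 kcal/mol in electronic energy above the separated molecules at ωB97X-D/def2-TZVP//B3LYP-D3(BJ)/def2-SVP in the gas phase. In electronic energy in the gas phase, the change from B3LYP-D3(BJ)/def2-SVP to ωB97X-D/def2-TZVP//B3LYP-D3(BJ)/def2-SVP raises the barrier, counted from the separated molecules, by 8.6 kcal/mol.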